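`C[C:8](C)=[CH2:3].O=[N+]([O-])c1cccc([C:10](=[O:1])[O:4][OH:6])c1`

Two methyl groups sit on C8 of the alkene `[CH2:3]=[C:8](C)C`, and the other alkene carbon, C3, is a bare methylene end. In the alkene `[CH2:3]=[C:8](C)C(F)(F)F` one of these two methyl groups has given way to a trifluoromethyl group. That group stands directly on C8, an atom at which a new bond forms. The oxidant in both members is the same peroxy acid, `[O:1]=[C:10]([O:4][OH:6])c1cccc([N+](=O)[O-])c1`, with a nitro group on its ring. Its peroxy chain runs from the carbonyl carbon C10 through O4 and O6 to H6, and O1 is the carbonyl oxygen. The methyl member is drawn as `C[C:8](C)=[CH2:3].O=[N+]([O-])c1cccc([C:10](=[O:1])[O:4][OH:6])c1>>C[C:8]1(C)[CH2:3][O:6]1.O=[N+]([O-])c1cccc([C:10]([OH:1])=[O:4])c1`, and the trifluoromethyl member as `C[C:8](C(F)(F)F)=[CH2:3].O=[N+]([O-])c1cccc([C:10](=[O:1])[O:4][OH:6])c1>>C[C@@:8]1(C(F)(F)F)[CH2:3][O:6]1.O=[N+]([O-])c1cccc([C:10]([OH:1])=[O:4])c1`. The drawn change is the same in both: C3-O6 and C8-O6 form, O6-O4 breaks, O6-H6 breaks, and H6-O1 forms. The products are the three-membered ring `CC1(C)CO1` or `C[C@@]1(C(F)(F)F)CO1` and the carboxylic acid `O=C(O)c1cccc([N+](=O)[O-])c1`.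

The forecaster pictured the peroxy acid as an electrophilic oxygen donor. The forecaster reasoned that the barrier would depend on how electron-rich the alkene was and on how well C8 could carry positive character. Two methyl groups on C8 should donate electron density and stabilise that character. A trifluoromethyl group on C8 should withdraw electron density, make the alkene a poorer nucleophile and destabilise positive character there. The forecaster expected the methyl member to have the lower barrier, and it guessed a definite size for the gap. Energies are given in electronic energy at ωB97M-V/def2-TZVP//B3LYP-D3(BJ)/def2-SVP in the gas phase, unless something else is named, and a barrier is counted from the separated molecules. On the direction of the effect, the blind forecast that the methyl member would have the lower barrier holds: the barrier in electronic energy above the separated molecules at ωB97M-V/def2-TZVP//B3LYP-D3(BJ)/def2-SVP in the gas phase for the methyl member, 18.3 kcal/mol, is lower than that for the trifluoromethyl member, 24.7 kcal/mol. The blind forecast of 5.0 kcal/mol for the gap by which the methyl member would lie below the other, both barriers taken in electronic energy above the separated molecules at ωB97M-V/def2-TZVP//B3LYP-D3(BJ)/def2-SVP in the gas phase, came out 1.4 kcal/mol too small, which counts as a hit. In the calculation, the barrier in electronic energy above the separated molecules at ωB97M-V/def2-TZVP//B3LYP-D3(BJ)/def2-SVP in the gas phase of the trifluoromethyl member lies 6.4 kcal/mol above that of the methyl member.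

The two transition states can now be taken bond by bond. Bond orders are Wiberg bond orders in the IAO basis and charges are IAO charges, at B3LYP-D3(BJ)/def2-SVP. The transition state is early in both members. The change sits on C8. The next bond to ask about is C8-O6. C8-O6 at the transition state of the trifluoromethyl member, 2.02 Å, is shorter than that bond at the transition state of the methyl member, 2.18 Å. The companion bond at the methylene end is C3-O6. Inside the methyl member, C8-O6 at the transition state of the methyl member, 2.18 Å, is longer than C3-O6, 2.09 Å. Inside the trifluoromethyl member, C3-O6 at the transition state of the trifluoromethyl member, 2.06 Å, is longer than C8-O6, 2.02 Å, and C3-O6 and C8-O6 are about equally far along at the transition state of the trifluoromethyl member. The bond that breaks on the oxidant side is O6-O4. O6-O4 at the transition state of the methyl member, 1.80 Å, is shorter than that bond at the transition state of the trifluoromethyl member, 1.84 Å. Set against O6-H6 inside each member, at the transition state of the methyl member, O6-O4 is further along than O6-H6, and at the transition state of the trifluoromethyl member, O6-H6 is less advanced than O6-O4. The two alkene carbons come next. At C3, the charge on C3 at the transition state of the trifluoromethyl member, -0.18 e, is more positive than that at the transition state of the methyl member, -0.22 e. At C8, the charge on C8 at the transition state of the trifluoromethyl member, 0.08 e, is more negative than that at the transition state of the methyl member, 0.14 e. At the end of the step, the reaction energy in electronic energy between the separate, relaxed molecules of the two sides at ωB97M-V/def2-TZVP//B3LYP-D3(BJ)/def2-SVP in the gas phase for the methyl member, -52.7 kcal/mol, is lower than that for the trifluoromethyl member, -51.3 kcal/mol. The calculation also finds that the barrier in electronic energy above the separated molecules at B3LYP-D3(BJ)/def2-SVP in the gas phase for the methyl member, 8.0 kcal/mol, is lower than that for the trifluoromethyl member, 13.6 kcal/mol.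

The transfer of H6 remains. The two members are about the same in the O6-H6 distance, the charge on O6, the charge on H6, the charge on O4 and the charge on O1, all at the transition state. The new bond at H6 is H6-O1. H6-O1 at the transition state of the trifluoromethyl member, 1.57 Å, is shorter than that bond at the transition state of the methyl member, 1.67 Å. Does the barrier go along with the H6-O1 distance at the transition state? In this pair the lower barrier in electronic energy above the separated molecules at ωB97M-V/def2-TZVP//B3LYP-D3(BJ)/def2-SVP in the gas phase goes with the longer H6-O1 distance at the transition state.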